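In `CC[C@@H:4]([CH:6]=[CH2:7])[O:5][C:2](C)=[CH2:8]` the oxygen O5 links two carbon fragments. On one side stands C4, a stereocentre that carries an ethyl group and the vinyl group C6-C7. On the other side stands C2, which carries a methyl group and the terminal methylene carbon C8. The chain C8, C2, O5, C4, C6, C7 thus has a double bond at each end and the ether oxygen in the middle. The product `CC/[CH:4]=[CH:6]/[CH2:7][CH2:8][C:2](C)=[O:5]` is a methyl ketone with an alkene between C4 and C6. Reading the two drawings against each other gives the changes in bonding. C8-C7 forms and O5-C4 breaks. C2-O5 rises to a double bond and C4-C6 rises to a double bond. C8-C2 drops to a single bond, and C6-C7 drops to a single bond. At the saddle point the reacting atoms form a ring of six atoms, in the boat shape.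

The saddle point and the minima on both sides were optimised at B3LYP-D3(BJ)/def2-SVP in the gas phase; each other level enters as a single-point energy on those structures. How high is the barrier, and by how much does the number differ when the level is exchanged? As a convention, energies are given in electronic energy at B3LYP-D3(BJ)/def2-SVP in the gas phase, unless something else is named, and a barrier is counted from the reactant at its lowest located minimum.

The shifts come before the barriers themselves, beginning with the level that keeps the name of the geometry's own level and exchanges the basis set: in electronic energy in the gas phase, the change from B3LYP-D3(BJ)/def2-SVP to B3LYP-D3(BJ)/6-31G(d)//B3LYP-D3(BJ)/def2-SVP lowers the barrier, counted from the reactant at its lowest located minimum, by 1.2 kcal/mol. With that second basis set kept, in electronic energy in the gas phase, the change from B3LYP-D3(BJ)/def2-SVP to M06-2X/6-31G(d)//B3LYP-D3(BJ)/def2-SVP raises the barrier, counted from the reactant at its lowest located minimum, by 7.6 kcal/mol. For the level that shares its basis set with the optimisation, in electronic energy in the gas phase, the change from B3LYP-D3(BJ)/def2-SVP to ωB97X-D/def2-SVP//B3LYP-D3(BJ)/def2-SVP raises the barrier, counted from the reactant at its lowest located minimum, by 7.1 kcal/mol. For the remaining level, in electronic energy in the gas phase, the change from B3LYP-D3(BJ)/def2-SVP to ωB97M-V/def2-TZVP//B3LYP-D3(BJ)/def2-SVP raises the barrier, counted from the reactant at its lowest located minimum, by 6.3 kcal/mol.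

What are the barriers behind these shifts? For this rearrangement, keeping the structures of the saddle point and of the minima on both sides as B3LYP-D3(BJ)/def2-SVP gave them, the barrier in electronic energy above the reactant at its lowest located minimum in the gas phase is 28.1 kcal/mol at B3LYP-D3(BJ)/def2-SVP, 26.9 kcal/mol at B3LYP-D3(BJ)/6-31G(d), 35.7 kcal/mol at M06-2X/6-31G(d), 34.4 kcal/mol at ωB97M-V/def2-TZVP and 35.2 kcal/mol at ωB97X-D/def2-SVP.

What does the step release or cost between reactant and ketone? The optimisation's own level yields a reaction energy of -19.2 kcal/mol in electronic energy between the separate, relaxed molecules of the two sides at B3LYP-D3(BJ)/def2-SVP in the gas phase. The single point with the exchanged basis set has a reaction energy of -19.9 kcal/mol in electronic energy between the separate, relaxed molecules of the two sides at B3LYP-D3(BJ)/6-31G(d)//B3LYP-D3(BJ)/def2-SVP in the gas phase. Next stands a reaction energy of -18.3 kcal/mol in electronic energy between the separate, relaxed molecules of the two sides at M06-2X/6-31G(d)//B3LYP-D3(BJ)/def2-SVP in the gas phase. Then comes a reaction energy of -20.9 kcal/mol in electronic energy between the separate, relaxed molecules of the two sides at ωB97X-D/def2-SVP//B3LYP-D3(BJ)/def2-SVP in the gas phase. The series closes with a reaction energy of -19.2 kcal/mol in electronic energy between the separate, relaxed molecules of the two sides at ωB97M-V/def2-TZVP//B3LYP-D3(BJ)/def2-SVP in the gas phase.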